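What does the barrier of this imine and ether step come to in two kinds of calculation, and what should I allow for on a next step of its kind?

Look at what sits at the reacting atoms. In the imine `[H]/[N:1]=[CH:6]/C=C`, N1 carries one hydrogen and is double-bonded to C6; C6 carries one hydrogen and a vinyl group. In dimethyl ether `C[O:3][CH3:8]`, O3 carries two methyl groups, and C8 is the carbon of one of them. The reaction as drawn is `[H]/[N:1]=[CH:6]/C=C.C[O:3][CH3:8]>>C=C[CH:6]([NH:1][CH3:8])[O:3]C`.

The steps classed with this one are steps that start from two molecules, taken from a public data set and computed anew; they share one pattern of bonds with it: a carbon-nitrogen bond forms, a carbon-oxygen bond forms, a carbon-oxygen bond breaks and a carbon-nitrogen double bond becomes a single bond. Membership goes by the changing bonds and by which of them share an atom, not by what else the molecules bear; the largest member has 10 non-hydrogen atoms.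

Now take the step bond by bond. The ether gives up one methyl group: C8-O3 breaks. That methyl carbon goes to the nitrogen: C8-N1 forms. The oxygen, still holding its other methyl group, goes to the imine carbon: O3-C6 forms. C6-N1 drops to a single bond. At the saddle point the reacting atoms N1, C6, O3 and C8 form a ring of four atoms. In the product `C=C[CH:6]([NH:1][CH3:8])[O:3]C`, C6 now bears a methoxy group beside the nitrogen, and N1 bears a methyl group and its hydrogen.

Gas phase, electronic energies, barriers from the separated molecules; the geometries come from B3LYP-D3(BJ)/def2-SVP. From B3LYP/def2-SVP to B3LYP-D3(BJ)/def2-SVP this step's barrier goes from 79.5 kcal/mol to 73.7 kcal/mol: by -5.8 kcal/mol. In its class, 70 steps computed alike, the same change comes to -5.7 kcal/mol in the median and to between -7.2 kcal/mol and -4.4 kcal/mol in eight of ten: this step lies inside that span. Take the barrier at B3LYP/def2-SVP of a next step computed alike and add the median of its class; the barrier at B3LYP-D3(BJ)/def2-SVP should lie within 1.5 kcal/mol of that: the sum lay that near in eight of ten or more of the steps counted. Taken as it is, this step's barrier at B3LYP/def2-SVP misses the one at B3LYP-D3(BJ)/def2-SVP by 5.8 kcal/mol; the sum with the median, 73.8 kcal/mol, is 0.1 kcal/mol off, within the allowance. This step is itself among the 70 steps counted.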